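Reading the groups off the left side of `[H]/[N:2]=[C:7](\C)C1[CH2:4][CH:6]1[NH2:1]>>[H]/[N:1]=[CH:6]/C1[C:7](C)([NH2:2])[CH2:4]1`: an amino group sits on C6, a cyclopropane carbon, and the ring carbon next to it, which has no label, carries an imine whose carbon C7 also bears a methyl group. Its class: steps of two public data sets, computed anew, in which bonds between the same elements form, break and change their order in the same pattern. So the reactant is a cyclopropane with an amine and an imine on neighbouring ring carbons. C6 holds one hydrogen, the amino nitrogen N1 and its two ring bonds. C4 is the ring methylene, joined to C6 and to the unlabelled ring carbon, and it keeps both of its hydrogens in this step. N1 carries two hydrogens, one of them H1. N2 is the imine nitrogen, doubly bonded to C7, with one hydrogen of its own. The unlabelled ring carbon holds one hydrogen and stays bonded to both C6 and C7. Beyond these groups the ring carries only hydrogens, and the methyl group on C7 takes no part in the bond changes. Two bonds break and two form. H1 passes from N1 to N2: N1-H1 breaks and N2-H1 forms. C6-C4 breaks and C4-C7 forms, so the methylene C4 passes from C6 to C7. C7-N2 drops to a single bond and C6-N1 rises to a double bond. The reacting atoms N1, H1, N2, C7, C4 and C6 form a ring of six atoms at the saddle point. New in the product is a cyclopropane made of C4, C7 and the unlabelled carbon. C7 now bears the methyl group and an amino group on N2, and C6 stands outside the ring as an imine carbon, holding its hydrogen and N1, which keeps one hydrogen. Geometries from B3LYP-D3(BJ)/def2-SVP; on them electronic energies in the gas phase, barriers from the minimum at the reactant end of the path. 45.8 kcal/mol at B3LYP/def2-SVP, 44.9 kcal/mol at B3LYP-D3(BJ)/def2-SVP: this step's barrier moves by -0.9 kcal/mol between the two. Its class, 42 steps computed alike, has a median of -0.8 kcal/mol for that change, with eight of ten from -2.1 kcal/mol to +0.1 kcal/mol: this step lies inside that span. A next step of this class computed alike: its barrier at B3LYP/def2-SVP plus the class's median, give or take 1.3 kcal/mol, is what to expect at B3LYP-D3(BJ)/def2-SVP: it held in eight of ten or more of these steps. For this step the sum is 45.0 kcal/mol and the barrier at B3LYP-D3(BJ)/def2-SVP 44.9 kcal/mol: 0.1 kcal/mol apart, within the allowance; taken as it is, the barrier at B3LYP/def2-SVP misses that at B3LYP-D3(BJ)/def2-SVP by 0.9 kcal/mol; this step is itself among the 42 steps counted. With the geometries unchanged, a better level, ωB97M-V/def2-TZVP, gives this step a barrier of 53.5 kcal/mol.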